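A: The step as drawn is `c12ccccc2NC(/C1=C/c1[c:4]([O:8][C:6]([CH:2]=[CH2:7])(C)C)[cH:1][c:3](cc1)OC)=O>>c1cccc2c1/C(C(N2)=O)=C\C1=CC=[C:3]([C@H:1]([C:4]1=[O:8])[CH2:7][CH:2]=[C:6](C)C)OC`. The reactant has a benzene ring with three substituents. C3 carries a methoxy group, C4 carries the ether oxygen O8, and C1, which bears one hydrogen, is bonded to both C3 and C4. The ring carbon on the other side of C4 carries the carbon-carbon double bond out to the bicyclic amide.

B: And on the far side of O8?

A: C6 is bonded to O8, to two methyl groups and to C2. C2 is doubly bonded to C7, a terminal methylene.

B: Which bonds have to form and break?

A: C7-C1 forms and C6-O8 breaks. In the product, O8-C4 becomes double, giving a ketone. C4-C1 and C1-C3 each drop to a single bond. C2-C6 turns into a double bond, and C7-C2 becomes single, leaving the two methyl groups on an alkene carbon. C1 keeps its hydrogen.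

A: This is the Claisen rearrangement of an allyl aryl ether.

B: Then the open questions are these. How far apart are C7 and C1 at the saddle, and how far apart are C6 and O8? What are the bond orders of those two bonds? What do the bonds of the ring and of the three-carbon chain look like there?

A: The optimised structure has 2.19 Å for C7-C1 and 2.12 Å for C6-O8 in the transition state.

B: What are those distances in the drawn molecules that own the bonds?

A: The computation finds C6-O8 at 1.46 Å in the path's first minimum, and beside it C7-C1 measuring 1.57 Å at the end of the path.

B: And the bond orders?

A: The bond orders are Wiberg values, from GFN2-xTB. The saddle point shows a bond order of 0.32 for C7-C1 at the saddle point and a bond order of 0.27 for C6-O8.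

B: What about the bonds around C4 and C1?

A: Computed there are a bond order of 1.45 for O8-C4, a bond order of 1.21 for C4-C1 and a bond order of 1.23 for C1-C3.

B: And the chain through C2?

A: That chain has a bond order of 1.39 for C2-C6 and a bond order of 1.51 for C7-C2.

B: Now the energies. What do they rest on?

A: The scale is gas-phase electronic energy, from the minimum at the start of the path, save where noted. Behind both geometries and energies stands the neural network potential OrbMol v2.

B: How high does the barrier lie?

A: The climb comes out as a 30.7 kcal/mol barrier. A single starting conformer stands behind the barrier.

B: And where does the step finish?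

A: The calculation places the ketone product at a 3.6 kcal/mol reaction energy from one end of the path to the other. The potential approximates ωB97M-V/def2-TZVPD. To agree with DFT on like steps, the energy of the saddle point was lowered by three tenths of a kcal/mol.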